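Notes to self on the ethyl shift in `[H]/N=C(/C)NOCC`. The forecaster thought at once of a shift of the ethyl group from oxygen to the neighbouring nitrogen. Written out with labels, the step is `[H]/N=C(/C)[NH:4][O:8][CH2:9]C>>[H]/N=C(/C)[N@H+:4]([O-:8])[CH2:9]C`. Reading the drawing: C9 is the methylene carbon of the ethyl group, O8 is the oxygen that carries it, and N4 is the nitrogen joined to O8 and to the amidine carbon. C9-O8 breaks and C9-N4 forms. The nitrogen-oxygen link is drawn on both sides of the arrow. In `[H]/N=C(/C)[N@H+:4]([O-:8])[CH2:9]C` N4 carries a formal positive charge and O8 a formal negative one, while the reactant is drawn without formal charges.

Now the reasoning from the structures alone. The forecaster pictured C9 bridging N4 and O8 at the saddle point, and it reasoned that the retained nitrogen-oxygen link would keep both distances to C9 in a narrow range. The forecaster reasoned that the lone pair on N4 would attack C9 while the electrons of the old bond would retreat onto O8. It thought that a product with separated charges should lie above the neutral reactant when no solvent surrounds it. The forecaster argued that the amidine group would leave the lone pair on N4 less available for the attack. In the forecaster's view, moving a saturated carbon through three centres should be costly, so the barrier was expected to be large. The forecaster concluded that an uphill step should have a late transition state. The new bond to N4 was expected to be somewhat shorter there than the breaking bond to O8.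

On to the calculation, geometry before energies. The path has a single stage, and the saddle point carries a single imaginary frequency of 867i cm-1. For reference, the old bond starts from a C9-O8 distance of 1.43 Å at the reactant end of the path, and the new one ends at a C9-N4 distance of 1.53 Å at the product end of the path. At the saddle point the optimised structure has a C9-N4 distance of 1.87 Å at the transition state. On this forming bond, the forecast of 1.92 Å for C9-N4 came out 0.05 Å too long, which counts as a hit. The other contact of the migrating carbon shows a C9-O8 distance of 1.92 Å. The forecast of 2.02 Å for C9-O8 came out 0.10 Å too long, which counts as a hit.

Next question: how far have the two bonds come? A convention to write down once: by bond order is meant the Wiberg bond order in the IAO basis, by charge the IAO charge, at B3LYP-D3(BJ)/def2-SVP. The saddle point has a bond order of 0.44 for C9-N4 at the transition state and a bond order of 0.36 for C9-O8. As shares of the change, C9-N4 stands at 49% of its change in bond order, and C9-O8 stands at 68% of its change in bond order. For the pair, the two forming and breaking bonds have made 58% of their change in bond order on average, with a synchronicity of 0.84 at the transition state. Regarding the position of the saddle point along the path, the blind forecast that the transition state would be late does not hold: the transition state is central.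

Charges, each beside its reactant value. O8 goes from -0.32 e on O8 at the reactant end of the path to -0.57 e on O8 at the transition state. N4 goes from -0.20 e on N4 at the reactant end of the path to -0.09 e on N4 at the transition state.

Energies come at the end. Convention for these: the level is ωB97M-V/def2-TZVP//B3LYP-D3(BJ)/def2-SVP in the gas phase and the energies are given in electronic energy, unless something else is named; a barrier is counted from the minimum at the reactant end of the path. Between the two ends the computed path has a reaction energy of 22.2 kcal/mol in electronic energy between the minima at the two ends of the path at ωB97M-V/def2-TZVP//B3LYP-D3(BJ)/def2-SVP in the gas phase. Two other functionals as a check on the height: one finds a barrier of 78.6 kcal/mol in electronic energy above the minimum at the reactant end of the path at B3LYP-D3(BJ)/def2-SVP in the gas phase. The other finds a barrier of 80.2 kcal/mol in electronic energy above the minimum at the reactant end of the path at M06-2X/def2-TZVP//B3LYP-D3(BJ)/def2-SVP in the gas phase. The reference value is a barrier of 77.7 kcal/mol in electronic energy above the minimum at the reactant end of the path at ωB97M-V/def2-TZVP//B3LYP-D3(BJ)/def2-SVP in the gas phase. For the height of the climb, the blind forecast of 58.0 kcal/mol for the barrier in electronic energy above the minimum at the reactant end of the path at ωB97M-V/def2-TZVP//B3LYP-D3(BJ)/def2-SVP in the gas phase came out 19.7 kcal/mol too low.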